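Bonds to make and bonds to break, each named by its atom labels, come straight off the drawn reaction: `O=[S:7](C1CC1)C1CC1.C[C:6](=[O:1])[O:9][OH:5]>>O=[S:7](C1CC1)(C1CC1)=[O:5].C[C:6]([OH:1])=[O:9]`. As drawn, from left to right, this step is an oxidation of a sulfoxide to a sulfone by a peracid. The barrier is computed for the neutral sulfoxide and the neutral peracid in the gas phase, so it gives no rate, and this step alone does not show how a sulfoxide compares with its sulfide. S7 in the sulfoxide carries one oxygen and two cyclopropyl groups, each a three-membered carbon ring. The peracid has a methyl group on C6, which is doubly bonded to O1 and singly bonded to O9; O9 is joined to O5, and O5 carries H5. O5 changes partners: S7-O5 forms and O5-O9 breaks. H5 changes partners too: O5-H5 breaks and H5-O1 forms. At C6, C6-O1 drops to a single bond and O9-C6 rises to a double bond. What is new in the products is a second oxygen on S7, in the sulfone, and a hydroxyl group at O1 of acetic acid, with O9 as its carbonyl oxygen. Gas phase, electronic energies, barriers from the separated molecules; the geometries come from B3LYP-D3(BJ)/def2-SVP. This step's barrier is 11.5 kcal/mol at B3LYP/def2-SVP and 6.8 kcal/mol at B3LYP-D3(BJ)/def2-SVP: it moves by -4.7 kcal/mol. In its class, 44 steps computed alike, the same change comes to -4.5 kcal/mol in the median and to between -5.2 kcal/mol and -3.3 kcal/mol in eight of ten: this step lies inside that span. For a next step of this class computed alike, add the class's median to its barrier at B3LYP/def2-SVP and allow 1.2 kcal/mol either way for the barrier at B3LYP-D3(BJ)/def2-SVP: in the class itself that held for eight of ten or more of the steps. This step's own two misses: 4.7 kcal/mol with nothing added, 0.2 kcal/mol with the median added (7.0 kcal/mol against 6.8 kcal/mol); the second is within the allowance. The 44 steps counted include this step.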